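What I look at on a drawing like this is what hangs on the reacting carbons: `F[C:1]F.COC(OC)[C:5](C)=[CH2:3]>>COC(OC)[C@@:5]1(C)[C:1](F)(F)[CH2:3]1`. As drawn, from left to right, this step is an addition of a singlet carbene to an alkene (cyclopropanation). The left side holds two molecules. The carbene `F[C:1]F` is difluorocarbene, and its carbon C1 carries two fluorine atoms and nothing else. The alkene `[CH2:3]=[C:5](C)C(OC)OC` has its carbon-carbon double bond between C3 and C5. C3 is a plain methylene end with two hydrogens. C5 carries a methyl group and the carbon of a dimethyl acetal, which holds two methoxy groups and one hydrogen and stands right next to the double bond. The right side holds one molecule, `COC(OC)[C@:5]1(C)[CH2:3][C:1]1(F)F`, a cyclopropane with a three-membered ring. C1-C3 and C1-C5 are the new bonds, and they tie the carbene carbon with its two fluorine atoms to both ends of the alkene. C3-C5 drops to a single bond, and no link between atoms is gone on the product side. In the product, C5 has four carbon neighbours and is drawn with one defined configuration.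

Each reaction energy is taken between the separate, relaxed molecules of the two sides; the comparison is of electronic energies in the gas phase; the two levels differ in how the energy is computed, not in the structures: the geometries are those of B3LYP-D3(BJ)/def2-SVP. The reaction energy of this step is -53.0 kcal/mol at B3LYP/def2-SVP, -56.8 kcal/mol at B3LYP-D3(BJ)/def2-SVP, a shift of -3.8 kcal/mol. For this class (153 counted steps), the median shift is -4.2 kcal/mol, with eight of ten between -7.0 kcal/mol and -3.4 kcal/mol; this step is among those counted and lies inside that span. On a further step of the class, the reaction energy at B3LYP-D3(BJ)/def2-SVP is estimated as the one at B3LYP/def2-SVP less 4.2 kcal/mol, usually to within 2.8 kcal/mol (how far that span reaches from its median); the margin tells how well the one level can stand in for the other in this class, not how accurate either is; a margin of more than half the median (2.8 kcal/mol on 4.2 kcal/mol) leaves the sign of the shift settled in eight cases of ten and its size open between -7.0 kcal/mol and -3.4 kcal/mol: what carries over is which way, not how far. Worked on this step, -53.0 kcal/mol less 4.2 kcal/mol makes -57.2 kcal/mol; the calculation at B3LYP-D3(BJ)/def2-SVP has -56.8 kcal/mol, 0.4 kcal/mol away, inside the margin; the rule aside, 3.8 kcal/mol separates the value at B3LYP/def2-SVP from the value at B3LYP-D3(BJ)/def2-SVP.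

How often such an estimate holds was counted on some computed cases of the class; for further cases it may hold less often.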